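`F[C@@H:1]1[CH2:5][C:2](c2ccccc2)=[N:8]1`

Note to self: read the drawing atom by atom. Fluorine sits on C1, which also carries one hydrogen, and that makes C1 the one stereocentre of the reactant. A phenyl ring sits on C2. C5 is a plain methylene with two hydrogens, and it lies between C1 and C2. N8 carries no substituent at all: its two neighbours are C1 and C2.

So the reactant `F[C@@H:1]1[CH2:5][C:2](c2ccccc2)=[N:8]1` is a four-membered ring of three carbons and one nitrogen. Its one ring double bond is an imine unit, and the phenyl ring stands on the carbon of that unit. The fluorine-bearing carbon is the other ring neighbour of the nitrogen.

In this step C5-C1 breaks, C5-C2 rises to a double bond, N8-C1 rises to a double bond, and C2-N8 drops to a single bond. No atom enters or leaves, so the product `C=C(/N=C/F)c1ccccc1` is an isomer of the reactant, and the ring is gone.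

What remains is an open chain running C1, N8, C2, C5, with a double bond at each end and a single bond in the middle, an azadiene. Fluorine stays on C1, which keeps its hydrogen and is now a chain end and a carbon of the new imine unit. The stereocentre is gone with that change. The chain's double bond at C1 is drawn with a fixed geometry, fluorine and C2 on opposite sides. N8 now stands inside the chain, still with no substituent of its own. The phenyl ring stays on C2, next to the nitrogen. C5 keeps both hydrogens and becomes the terminal methylene at the other chain end.

As drawn, this reaction is a four-electron ring opening of a 1-azetine; a card of that class is counted over 34 such reactions that we have computed ourselves, each with a path that joins its two ends; all of them are computed here along the path that forms the new stereogenic double bond in the (E) form, and start from a 2-phenyl-1-azetine with a group at position 4 or a 1-azetine with a group at position 3. The level is ωB97M-V/def2-TZVP//B3LYP-D3(BJ)/def2-SVP in the gas phase, the energies are electronic, and a barrier counts from the minimum at the reactant end of the path. Eight of ten barriers of the card lie between 27.8 kcal/mol and 36.4 kcal/mol; the median is 33.6 kcal/mol. How far such an estimate carries, the members show: left out in turn and given the median of the others, they are missed by 2.9 kcal/mol on the mean; for 41% of them the estimate lies within two kcal/mol. Left out in its turn, this reaction is given 33.8 kcal/mol. The barrier from the calculation itself is 30.6 kcal/mol. That lies inside the span of the card's middle eight tenths. The estimate missed by 3.2 kcal/mol, too high; that is about as large as the card's mean error of 2.9 kcal/mol. At the saddle point, C5-C1 measures 2.08 Å to 2.12 Å in eight of ten of the card's reactions, 2.10 Å by the card's estimate and 2.08 Å in the calculation. The saddle point is central, judged by how far the bond changes have come.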